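In `COC(=O)[N:4]=[N+:6]=[N-:7].C1CC([CH:5]=[CH2:2])C1>>COC(=O)[N:4]1[N:6]=[N:7][C@H:5](C2CCC2)[CH2:2]1`, the bonds to be made are N4-C2 and N7-C5, and no bond has to be broken. As drawn, from left to right, this step is a 1,3-dipolar cycloaddition of an azide to an alkene. The azide `COC(=O)[N:4]=[N+:6]=[N-:7]` is methyl azidoformate: N4 carries a methoxycarbonyl group, the middle nitrogen N6 bears the formal positive charge, and the terminal nitrogen N7 bears the formal negative charge. The alkene `[CH2:2]=[CH:5]C1CCC1` is vinylcyclobutane, whose double bond joins the methylene end C2 to C5, and C5 carries one hydrogen and a cyclobutyl group. N4-N6 drops to a single bond, and C2-C5 drops to a single bond. The product `COC(=O)[N:4]1[CH2:2][C@@H:5](C2CCC2)[N:7]=[N:6]1` is a five-membered ring of N4, N6, N7, C5 and C2, with three nitrogens in a row and two carbons. N4 has three single bonds, to the carbonyl carbon, N6 and C2, and no nitrogen bears a formal charge in the drawing. C5 is a stereocentre, bonded to N7, C2, hydrogen and the cyclobutyl carbon. The zero of every barrier is the separated molecules; barriers are told in electronic energy, at B3LYP-D3(BJ)/def2-SVP; nothing was optimised in a solvent model: the gas-phase geometries are kept, and the energy in such a model is computed on them as they are. The barrier of this step is 13.8 kcal/mol in a conductor-like polarizable continuum model of acetonitrile, 12.3 kcal/mol in the SMD (solvation model based on density) continuum model of acetonitrile, and the shift is -1.5 kcal/mol. Looking at all 647 counted steps of this class, the median of the shifts is -1.4 kcal/mol, and -1.7 kcal/mol to -1.0 kcal/mol is the span of eight in ten; this step, itself counted, lies within that span. Turning to a further step of this class, the estimate of the barrier in the SMD model of acetonitrile is the value in the conductor-like model of acetonitrile less 1.4 kcal/mol, the margin being 0.4 kcal/mol (so far does the span reach from its median); such a margin leaves each model's own error aside. Taking this step as the case, 13.8 kcal/mol less 1.4 kcal/mol is 12.4 kcal/mol; the calculation in the SMD model of acetonitrile gives 12.3 kcal/mol; the two lie 0.1 kcal/mol apart, inside the margin; the barrier in the conductor-like model of acetonitrile, left as it is, lies 1.5 kcal/mol from the value computed in the SMD model of acetonitrile. On the same geometries the more reliable ωB97M-V/def2-TZVP puts this step's gas-phase barrier 7.3 kcal/mol higher than B3LYP-D3(BJ)/def2-SVP does.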